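Bonds to make and break, straight from the drawing: in `COC/[CH:1]=[CH:4]\[CH2:8][N:5]=[N+:3]=[N-:9]>>COC[C@H:1]([CH:4]=[CH2:8])[N:9]=[N+:3]=[N-:5]`, N9-C1 forms and N5-C8 breaks. As drawn, from left to right, this step is a [3,3]-sigmatropic shift of an allylic azide (Winstein rearrangement). In the reactant the azide hangs on the methylene carbon C8 through N5, with N3 in the middle carrying the formal positive charge and N9 as the free end carrying the formal negative charge. C8 is joined to C4, and C4-C1 is the alkene, drawn cis, with a methoxymethyl group on C1. In the product the azide sits on C1 through N9, and N5 is the free end with the formal negative charge. C4-C1 drops to a single bond and C8-C4 rises to a double bond. C8 is now the methylene end of a vinyl group. C1 is a stereocentre, drawn with one configuration, bearing hydrogen, the methoxymethyl group, the vinyl group and the azide. Every barrier is taken from the reactant at its lowest located minimum; one level serves throughout, B3LYP-D3(BJ)/def2-SVP, and the energies are electronic; the geometries are those optimised in the gas phase, and a solvent model enters by single-point energies on them. The barrier of this step is 26.4 kcal/mol in the gas phase, 25.2 kcal/mol in a conductor-like polarizable continuum model of toluene; that makes a shift of -1.2 kcal/mol. In the class as counted, 140 steps, the median of the shifts is -0.9 kcal/mol, and -1.4 kcal/mol to -0.4 kcal/mol is the span of eight in ten; this step is one of the counted; it lies within that span. If a further step of this class is in question, the barrier in the conductor-like model of toluene is estimated as the one in the gas phase less 0.9 kcal/mol, plus or minus 0.5 kcal/mol (so far does the span reach from its median); no error of a continuum model is in that margin, only the spread of the shift; at 0.5 kcal/mol the margin is over half of the median's 0.9 kcal/mol: the rule says which way the barrier shifts rather than how far. Taking this step as the case, 26.4 kcal/mol less 0.9 kcal/mol is 25.5 kcal/mol, beside 25.2 kcal/mol computed in the conductor-like model of toluene; the gap, 0.3 kcal/mol, lies inside the margin; had nothing been taken off, 1.2 kcal/mol would lie between the two.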